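I start with the drawing. Here is the methyl member: `C[N:6]=[N+:8]=[N-:1].Fc1c(F)c(F)c([C:2]#[CH:9])c(F)c1F>>C[n:6]1[n:8][n:1][c:2](-c2c(F)c(F)c(F)c(F)c2F)[cH:9]1`. N6 carries the methyl group. N8 sits in the middle of the azide. N1 is the terminal nitrogen and carries no group. On the alkyne, C2 carries the pentafluorophenyl ring and C9 carries a single hydrogen. I commit to the bonds now: N6-C9 forms and N1-C2 forms. The azide and the triple bond end up as a triazole, a ring of five atoms.

That alkyne, `C#Cc1c(F)c(F)c(F)c(F)c1F`, is common to all four members. Only the group on N6 varies, so I walk through the azides. The allyl member starts from `C=CC[N:6]=[N+:8]=[N-:1]`: a methylene on N6, then a carbon-carbon double bond one atom out. The methoxymethyl member starts from `COC[N:6]=[N+:8]=[N-:1]`: again a methylene on N6, with an oxygen bonded to that methylene. The vinyl member starts from `C=C[N:6]=[N+:8]=[N-:1]`: here the double bond begins at the carbon on N6. I sort them into two groups. Methyl, allyl and methoxymethyl each put a saturated carbon on N6. Vinyl alone puts a doubly bonded carbon there.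

Now I recall what a forecaster made of these structures. The forecaster reasoned that the pentafluorophenyl group would make the alkyne electron-poor. It reasoned that a richer azide would meet a lower barrier. The forecaster expected the plain methyl group to give the lowest barrier. Allyl should come slightly above methyl, since its double bond would pull mildly by induction. Methoxymethyl should come clearly above allyl, since its oxygen would pull harder and the group would have to reorganise. Vinyl should come highest, since its conjugation with the azide would be lost on the way to the transition state.

Time for energies, and I fix the convention. Unless the sentence names something else, read every energy as electronic energy at ωB97M-V/def2-TZVP on geometries from B3LYP-D3(BJ)/def2-SVP in the gas phase and every barrier as measured from the separated molecules.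

The blind forecast that the barriers would rise in the order the methyl member, the allyl member, the methoxymethyl member and the vinyl member holds as far as the calculation tells them apart: in rising order of the barrier in electronic energy above the separated molecules at ωB97M-V/def2-TZVP//B3LYP-D3(BJ)/def2-SVP in the gas phase: the allyl member, 18.3 kcal/mol, and the methoxymethyl member, 18.5 kcal/mol, and the methyl member, 18.7 kcal/mol, about the same; the vinyl member, 20.3 kcal/mol. I note the span: the series covers a range of 2.0 kcal/mol between the lowest and the highest value of the barrier in electronic energy above the separated molecules at ωB97M-V/def2-TZVP//B3LYP-D3(BJ)/def2-SVP in the gas phase in the series.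

What else varies from member to member? I take the reaction energy next. In rising order of the reaction energy in electronic energy between the separate, relaxed molecules of the two sides at ωB97M-V/def2-TZVP//B3LYP-D3(BJ)/def2-SVP in the gas phase: the methyl member, -75.7 kcal/mol, and the allyl member, -75.5 kcal/mol, and the methoxymethyl member, -74.7 kcal/mol, about the same; the vinyl member, -72.3 kcal/mol.

Now I turn to geometry, one quantity at a time. In rising order of the length of N1-C2 at the transition state: the vinyl member, 2.26 Å; the methoxymethyl member, 2.31 Å, and the methyl member, 2.31 Å, and the allyl member, 2.32 Å, about the same. The other forming bond comes next. I find N6-C9 measuring 2.08 Å at the transition state of the methyl member and N6-C9 measuring 2.06 Å at the transition state of the allyl member. Then I find N6-C9 measuring 2.06 Å at the transition state of the methoxymethyl member and N6-C9 measuring 2.11 Å at the transition state of the vinyl member.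

Lengths are one measure, and bond orders are the other. Bond orders are Wiberg bond orders in the IAO basis, at B3LYP-D3(BJ)/def2-SVP. I ask where the saddle points stand on the path. The transition state is early in all four members. I go through the members in the same sequence as before. N6-C9 has made 25% of its change in bond order at the transition state of the methyl member, and N1-C2 has made 19% of its change in bond order. For allyl, N6-C9 has made 26% of its change in bond order at the transition state of the allyl member, and N1-C2 has made 19% of its change in bond order. For methoxymethyl, N6-C9 has made 27% of its change in bond order at the transition state of the methoxymethyl member, and N1-C2 has made 19% of its change in bond order. That leaves vinyl, where N6-C9 has made 25% of its change in bond order at the transition state of the vinyl member, and N1-C2 has made 20% of its change in bond order. I finish on this azide. N6-C9 and N1-C2 are about equally far along at the transition state of the vinyl member.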